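`C[Si:8]Cl.C[SiH:3](C)c1c(F)c(F)c(F)c(F)c1F`

Let us write up what has to happen on the board: the bonds to make are Si8-Si3 and Si8-H3, and the bond to break is Si3-H3, in `C[Si:8]Cl.C[SiH:3](C)c1c(F)c(F)c(F)c(F)c1F>>C[Si@@H:8](Cl)[Si:3](C)(C)c1c(F)c(F)c(F)c(F)c1F`. As drawn, from left to right, this step is an insertion of a silylene into the Si-H bond of a hydrosilane. The silylene in this step bears a chlorine atom on its silicon.

Now we read the two partners off the drawing, slowly. In `C[Si:8]Cl` the silicon Si8 carries a methyl group and a chlorine atom, and those are its only two substituents as drawn. It has no hydrogen of its own. In `C[SiH:3](C)c1c(F)c(F)c(F)c(F)c1F` the silicon Si3 carries two methyl groups, a pentafluorophenyl ring and H3, four substituents in all. The ring holds five fluorine atoms and is bonded to Si3 through one ring carbon. Each partner has one silicon atom, and `C[Si@@H:8](Cl)[Si:3](C)(C)c1c(F)c(F)c(F)c(F)c1F` has two, joined by the new bond Si8-Si3. In that product the count on Si8 has become four: the methyl group, the chlorine atom, the former H3 and Si3, all different from one another. Si3 again has four substituents, with Si8 standing where H3 stood. Both methyl groups and the ring stay on Si3, and the methyl group and the chlorine atom stay on Si8, so the list of changing bonds stops at those three. H3 is the one atom that changes its silicon.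

That leaves three labels to watch and one path to walk, from the reactant end to the product end. We fix our terms for the walk. The setting, unless another is named: electronic energy, B3LYP-D3(BJ)/def2-SVP, the gas phase, with a barrier measured from the complex of the two partners. By bond order is meant the Wiberg bond order in the IAO basis, by charge the IAO charge.

Let us keep our eyes on Si8, Si3 and H3 as a group. In the calculation, once 49% of the stretch of the path in which the bonds change lies behind, the electronic energy at B3LYP-D3(BJ)/def2-SVP in the gas phase has come to 12.6 kcal/mol above the complex of the two partners; Si8-Si3 measures 2.50 Å (bond order 0.48), Si8-H3 measures 1.75 Å (0.46), Si3-H3 measures 1.63 Å (0.47).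

Where, along the stretch that concerns us, does the transition state lie? 60% of the stretch of the path in which the bonds change lies before the transition state.

How high is the barrier at that saddle point? The calculation finds a barrier of 13.4 kcal/mol above the complex of the two partners, in electronic energy at B3LYP-D3(BJ)/def2-SVP in the gas phase. Beside it stands a barrier of 9.8 kcal/mol above the complex of the two partners, in electronic energy at ωB97M-V/def2-TZVP//B3LYP-D3(BJ)/def2-SVP in the gas phase.

And how much of the change in bond order has been made at the transition state? The three forming and breaking bonds have made 53% of their change in bond order at the transition state, on average: by that measure (under 40% early, over 60% late) it is central; where it lies on the way, in per cent of the stretch, is another measure. The path has a single stage.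

We turn once more to Si3-H3 and to the two bonds at Si8. On the computed path, once 76% of the stretch of the path in which the bonds change lies behind, the electronic energy at B3LYP-D3(BJ)/def2-SVP in the gas phase has come to 11.0 kcal/mol above the complex of the two partners; Si8-Si3 measures 2.37 Å (bond order 0.77), Si8-H3 measures 1.60 Å (0.74), Si3-H3 measures 1.98 Å (0.18).

From the point at 76% of that stretch the energy has 45.8 kcal/mol yet to fall to the minimum at the product end of the path. The calculation gives a reaction energy of -34.8 kcal/mol between the minima at the two ends of the path, in electronic energy at B3LYP-D3(BJ)/def2-SVP in the gas phase.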